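Take a look at the reactant, `c1coc(/[CH:3]=[CH:5]\[CH2:6][O:8][CH:2]=[CH2:4])c1`. What sits on the reacting atoms? C3 carries a furan ring and is doubly bonded to C5. C5 is joined to the methylene C6, and C6 carries O8. O8 in turn holds the vinyl group, with C2 doubly bonded to the methylene end C4. The furan ring on C3 and the methylene C6 on C5 stand on the same side of the double bond, so that double bond is cis.

Which bonds change on the way to `[CH2:6]=[CH:5][C@@H:3]([CH2:4][CH:2]=[O:8])c1ccco1`? The new bond C4-C3 forms and O8-C6 breaks. C2-O8 rises to a double bond, and so does C6-C5, while C4-C2 and C5-C3 each drop to a single bond. Both paths make and break these same bonds, as `c1coc(/[CH:3]=[CH:5]\[CH2:6][O:8][CH:2]=[CH2:4])c1>>c1coc([C@H:3]([CH2:4][CH:2]=[O:8])[CH:5]=[CH2:6])c1` sets out. By what name do you tell them apart, then? The reacting atoms form a ring of six atoms at the transition state, a boat on one path and a chair on the other.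

What would you expect from the structures alone? The forecaster reasoned that a chair would stagger the atoms of the ring and that a boat would eclipse them. It thought that the cis double bond would force the furan ring into a pseudo-axial position in the chair. That contact with the hydrogen on C2 should raise the chair. The forecaster mistakenly argued that the boat would let the furan ring sit pseudo-equatorial, though the cis double bond keeps that ring pseudo-axial in the boat as well. It judged that the eclipsing penalty of the boat would still be the larger one. The forecaster expected that the chair transition state would lie below the boat by a reduced but real margin.

For the energies that now come, barriers are counted from the reactant at its lowest located minimum; unless something else is named they are given in electronic energy, in the gas phase, at ωB97M-V/def2-TZVP//B3LYP-D3(BJ)/def2-SVP. On the order of the two paths, the blind forecast that the chair path would have the lower barrier holds: the barrier in electronic energy above the reactant at its lowest located minimum at ωB97M-V/def2-TZVP//B3LYP-D3(BJ)/def2-SVP in the gas phase on the boat path, 40.8 kcal/mol, is higher than that on the chair path, 35.6 kcal/mol. The blind forecast of 2.0 kcal/mol for the gap by which the chair path would lie below the other, both barriers taken in electronic energy above the reactant at its lowest located minimum at ωB97M-V/def2-TZVP//B3LYP-D3(BJ)/def2-SVP in the gas phase, came out 3.2 kcal/mol too small.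

Now walk along each path to its transition state, with one convention in mind: the bond orders are of Wiberg's kind, in the IAO basis, at B3LYP-D3(BJ)/def2-SVP. How far has each bond come on the boat path? The optimised boat structure has C4-C3 at 2.53 Å and O8-C6 at 2.11 Å at the boat transition state. In that structure C4-C3 has made 26% of its change in bond order, and O8-C6 has made 69% of its change in bond order. At the boat transition state, C4-C3 is less advanced than O8-C6.

Then the chair path, whose optimised structure has C4-C3 at 2.43 Å and O8-C6 at 2.01 Å at the chair transition state. There C4-C3 has made 28% of its change in bond order, and O8-C6 has made 61% of its change in bond order. At the chair transition state, C4-C3 is less advanced than O8-C6. Where do these two saddle points stand along their paths? The transition state is central in both paths.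

What does the comparison come to? In the calculation, the chair path is favoured over the boat path, of the paths computed, and the barrier in electronic energy above the reactant at its lowest located minimum at ωB97M-V/def2-TZVP//B3LYP-D3(BJ)/def2-SVP in the gas phase of the chair path lies 5.2 kcal/mol below that of the boat path.

What sets the two saddle points apart? For the forming bond, the share of its change in bond order that C4-C3 has made at the boat transition state, 26%, and that at the chair transition state, 28%, are about the same. For the breaking bond, the share of its change in bond order that O8-C6 has made at the chair transition state, 61%, is smaller than that at the boat transition state, 69%. Turn to the length of that breaking bond, and O8-C6 at the chair transition state, 2.01 Å, is shorter than that bond at the boat transition state, 2.11 Å. Both paths end in the same product. Looking at the two sides of the reaction, the reaction energy in electronic energy between the separate, relaxed molecules of the two sides at ωB97M-V/def2-TZVP//B3LYP-D3(BJ)/def2-SVP in the gas phase on the boat path, -13.4 kcal/mol, and that on the chair path, -13.4 kcal/mol, are about the same. For a second look at the two barriers, the barrier in electronic energy above the reactant at its lowest located minimum at B3LYP-D3(BJ)/def2-SVP in the gas phase on the boat path, 33.2 kcal/mol, is higher than that on the chair path, 29.2 kcal/mol.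

And the C4-C3 distance at the transition state: does it go along with the barrier?

In this pair the lower barrier in electronic energy above the reactant at its lowest located minimum at ωB97M-V/def2-TZVP//B3LYP-D3(BJ)/def2-SVP in the gas phase goes with the shorter C4-C3 distance at the transition state.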